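Take the reactant `COC(OC)[CH2:7][CH2:5][N+:1](C)(C)[CH2-:6]` and look at what you find on its reacting atoms: N1 bears a formal positive charge, and right next to it stands C6, a methylene end with a formal negative charge. The whole reaction, as drawn, is `COC(OC)[CH2:7][CH2:5][N+:1](C)(C)[CH2-:6]>>C[N:1](C)[CH3:6].COC(OC)[CH:7]=[CH2:5]`. As drawn, from left to right, this step is an alpha',beta elimination of a free ammonium ylide over five centres, the ylide carbon taking the beta hydrogen, giving an alkene and a tertiary amine. What else is attached to N1? You see two methyl groups and C5, a methylene carbon. And what lies beyond C5? There you reach C7, which bears H7 and one further carbon, and that carbon carries two methoxy groups and a hydrogen. Which bonds change? H7-C6 forms, H7-C7 breaks and C5-N1 breaks, while C7-C5 rises to a double bond. The products are `C[N:1](C)[CH3:6]` and `[CH2:5]=[CH:7]C(OC)OC`. What is new in them? In the amine, C6 has become a neutral methyl group with three hydrogens, and the neutral N1 bears three methyl groups. In the alkene, you have the new double bond between C7 and C5, with C5 a terminal methylene and C7 bearing one hydrogen.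

In this class one molecule passes through the saddle point; level, geometries and harmonic frequencies: B3LYP-D3(BJ)/def2-SVP; an ideal gas, 298.15 K, 1 atm; barriers count from the reactant at its lowest located minimum. To reach a free energy of activation the electronic barrier is corrected for zero-point energy, for thermal enthalpy and, through minus the temperature times its change, for entropy. On this step a correction of -0.7 kcal/mol links the electronic barrier, 4.7 kcal/mol, to the barrier in free energy, 4.0 kcal/mol. Among 35 steps of this class the correction runs from -4.2 kcal/mol to -1.5 kcal/mol in four cases of five, with -2.9 kcal/mol as its median; the step told here lies over that range. A margin of 1.4 kcal/mol around the electronic barrier less 2.9 kcal/mol took in at least four in five of these steps: keep it for a further step. What the median correction gives here, 1.8 kcal/mol, misses the computed 4.0 kcal/mol by 2.2 kcal/mol: outside the margin.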